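Notes to self on one ring opening, read from the drawing first. The step as drawn: `CCOC(=O)[C:4]1=[CH:6][CH2:3][C:1]1=O>>CCOC(=O)[C:4]([CH:6]=[CH2:3])=[C:1]=O`. The reactant has a four-membered ring. The ethyl ester group sits on C4, which is double-bonded to C6. Next to C4 stands C1, which carries the carbonyl oxygen. C3 is a methylene carbon, joined to both C1 and C6, and C6 carries one hydrogen. Going from left to right, C1-C3 breaks. C6-C3 rises to a double bond, C4-C6 drops to a single bond, and C1-C4 rises to a double bond. The ester group stays on C4 throughout.

The step drawn here, read from left to right, is an electrocyclic ring opening of a cyclobutenone to a vinylketene.

From these structures alone, what would the energies look like? The forecaster reasoned that the gain from opening the four-membered ring would roughly offset the cost of turning a normal carbonyl into a ketene. The forecaster reasoned that the ester group conjugates with the ring double bond in the reactant and with the ketene and alkene in the product, so its net effect on the reaction energy should be small. The forecaster concluded that the opening would end uphill. The forecaster reasoned that the barrier would be set by the partial breaking of C1-C3 as conjugation develops across C3, C6, C4 and C1. It reasoned that C3 carries no substituent to lower the climb, and that the ester group on C4 would assist only weakly.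

For the energies, what follows is electronic energy at ωB97M-V/def2-TZVP on geometries from B3LYP-D3(BJ)/def2-SVP in the gas phase wherever nothing else is named, with each barrier counted from the reactant at its lowest located minimum. The calculation finds a barrier in electronic energy above the reactant at its lowest located minimum at ωB97M-V/def2-TZVP//B3LYP-D3(BJ)/def2-SVP in the gas phase that comes to 25.7 kcal/mol. On the height of this saddle point, the blind forecast of 30.0 kcal/mol for the barrier in electronic energy above the reactant at its lowest located minimum at ωB97M-V/def2-TZVP//B3LYP-D3(BJ)/def2-SVP in the gas phase lies 4.3 kcal/mol over the calculated value.

Now through the kinds of energy, one at a time. With zero-point energy included, the step has a barrier in electronic energy with zero-point energy above the reactant at its lowest located minimum at ωB97M-V/def2-TZVP//B3LYP-D3(BJ)/def2-SVP in the gas phase that comes to 24.1 kcal/mol. Enthalpy is the next stop, with a barrier in enthalpy above the reactant at its lowest located minimum at ωB97M-V/def2-TZVP//B3LYP-D3(BJ)/def2-SVP in the gas phase that comes to 24.1 kcal/mol. The harmonic treatment of free energy brings a barrier in free energy (harmonic, 1 atm) above the reactant at its lowest located minimum at ωB97M-V/def2-TZVP//B3LYP-D3(BJ)/def2-SVP in the gas phase that comes to 24.2 kcal/mol.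

The treatment of low modes after Grimme gives each vibration an entropy between that of a harmonic oscillator and that of a free rotor, closer to the rotor the softer the vibration, while zero-point energy and enthalpy stay harmonic. Applied to this step, it yields a barrier in free energy (low modes after Grimme, 1 atm) above the reactant at its lowest located minimum at ωB97M-V/def2-TZVP//B3LYP-D3(BJ)/def2-SVP in the gas phase that comes to 24.1 kcal/mol.

The standard state is the last switch. The harmonic treatment then has a barrier in free energy (harmonic, 1 M) above the reactant at its lowest located minimum at ωB97M-V/def2-TZVP//B3LYP-D3(BJ)/def2-SVP in the gas phase that comes to 24.2 kcal/mol. The Grimme treatment then has a barrier in free energy (low modes after Grimme, 1 M) above the reactant at its lowest located minimum at ωB97M-V/def2-TZVP//B3LYP-D3(BJ)/def2-SVP in the gas phase that comes to 24.1 kcal/mol.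

Last, where the step leads. The opening shows a -8.8 kcal/mol reaction energy in electronic energy between the minima at the two ends of the path at B3LYP-D3(BJ)/def2-SVP in the gas phase. The same path has a -6.9 kcal/mol reaction energy in electronic energy between the minima at the two ends of the path at ωB97M-V/def2-TZVP//B3LYP-D3(BJ)/def2-SVP in the gas phase. The two sides come to a -6.6 kcal/mol reaction energy in electronic energy between the separate, relaxed molecules of the two sides at ωB97M-V/def2-TZVP//B3LYP-D3(BJ)/def2-SVP in the gas phase. The blind forecast of 4.0 kcal/mol for the reaction energy in electronic energy between the separate, relaxed molecules of the two sides at ωB97M-V/def2-TZVP//B3LYP-D3(BJ)/def2-SVP in the gas phase lies 10.6 kcal/mol over the calculated value.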